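`CCC[NH2+:1][BH3-:5].C[C@@H](Br)[CH:9]=[O:8]>>CCC[NH:1][BH2:5].C[C@@H](Br)[CH2:9][OH:8]`

`C1CC1[NH2+:1][BH3-:5].C[C@H](Br)[CH:9]=[O:8]>>C1CC1[NH:1][BH2:5].C[C@H](Br)[CH2:9][OH:8]`

The pair shown is made of two reactions of a single class: from left to right as drawn, a transfer of two hydrogens from an amine borane to a carbonyl group each time.

The group on N1 differs: it is propyl in the propyl member and cyclopropyl in the cyclopropyl member. The first is an open chain of three carbons, the second a ring of three carbons. In each member, the left-hand side holds two molecules. One is the amine borane, with H1 on N1, H5 on B5, a formal positive charge on N1 and a formal negative charge on B5. The other is an aldehyde, with its carbonyl group between C9 and O8 and a neighbouring carbon bearing bromine and a methyl group. That neighbouring carbon is drawn with opposite configurations in the two members. The right-hand side also holds two molecules: the boron-nitrogen molecule, now without H1 and H5 and without formal charges, and an alcohol. H1-O8 and H5-C9 are new on the right-hand side, while H1-N1 and B5-H5 are gone, and C9-O8 drops to a single bond. On both sides, the varied group stands directly on N1, an atom whose bonds change, and B5 is the next atom beyond N1. C9 and O8 belong to the other molecule on each side.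

In the solvent model no structure is relaxed again: reactants and products stand as optimised in the gas phase; what is compared throughout is the electronic reaction energy at B3LYP-D3(BJ)/def2-SVP; one definition serves both members: right-hand side less left-hand side, taken between the separate, relaxed molecules of the two sides; a difference of 1.0 kcal/mol or less is too close to call; above that, the lower reaction energy is the more negative or less positive one.

In the gas phase the reaction energy of the propyl member is -24.0 kcal/mol and that of the cyclopropyl member -24.6 kcal/mol; the two differ by 0.6 kcal/mol: too close to call.

The propyl member has a reaction energy of -18.9 kcal/mol in a conductor-like polarizable continuum model of toluene, the cyclopropyl member one of -20.4 kcal/mol, so that the cyclopropyl member lies 1.5 kcal/mol lower.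

Subtracting the propyl member's reaction energy from the cyclopropyl member's gives the energy of a formal exchange: the cyclopropyl member's reaction forwards, the propyl member's backwards.

The step from the gas phase to the conductor-like model of toluene changes the reaction energy of the propyl member by +5.1 kcal/mol and that of the cyclopropyl member by +4.2 kcal/mol; with its sign, the difference is -0.6 kcal/mol before and -1.5 kcal/mol after the change, 0.9 kcal/mol apart.

In this class, where 271 pairs of 249 reactions are counted, the median shift of a reaction energy is 5.8 kcal/mol in size, the median change of a difference 0.4 kcal/mol; eight in ten differences change by 0.7 kcal/mol or less; 198 pairs can be ranked in the gas phase, and in the conductor-like model of toluene the ranking is unchanged in 190, reversed in none and lost, as too close, in 8; this pair was itself counted.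

For one more pair from the class, the difference in the conductor-like model of toluene can be put equal to the one in the gas phase, a rule that is off by 0.7 kcal/mol or less eight times out of ten; in 190 of the 198 ranked pairs the lower member stays the same; one reaction energy alone shifts by 5.8 kcal/mol in the median, at least double the 0.4 kcal/mol of a difference; agreement between the two settings is counted; the accuracy of the continuum model is a separate matter.

This pair's own difference changes by 0.9 kcal/mol between the two settings, outside the rule's 0.7 kcal/mol; no ranking can be given in the gas phase; in the conductor-like model of toluene the cyclopropyl member is the lower.

How often such an estimate holds was counted on some computed cases of the class; for further cases it may hold less often.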